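Two bonds change in `O[C@H](C)[C@H]1C(=O)N2[C@@H]1SC(=C2C(=O)O)C[N:8]1CCC[C@H]1C(O)=O.[CH3:6][Br:4]>>C[C@@H](O)[C@H]1C(=O)N2C(C(=O)O)=C(C[N@@+:8]3([CH3:6])CCC[C@H]3C(=O)O)S[C@H]12.[Br-:4]`: N8-C6 forms and C6-Br4 breaks. The drawing shows a substitution of halide by a tertiary amine. In the substrate, N8 is the nitrogen of a five-membered ring and has three carbon neighbours: two in that ring and a methylene group that links it to a ring alkene carbon. A ring carbon next to N8 bears a carboxylic acid group. C6 is a methyl carbon, with three hydrogens and Br4 on it. In the product, N8 has four carbon neighbours and a formal positive charge, and Br4 is bromide.

The drawings leave several matters open. How long are the forming and breaking bonds at the transition state? On the reactant side stands a C6-Br4 distance of 1.94 Å at the path's start. The optimised saddle point has 1.94 Å for N8-C6 and 2.48 Å for C6-Br4 at the transition state. On the other side comes an N8-C6 distance of 1.50 Å at the path's end.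

Distances alone leave the bonding between these atoms unstated. Here, GFN2-xTB gave both the charges and the Wiberg bond orders. How much bonding does each of the two bonds have at the saddle point? The computed structure carries an N8-C6 bond order of 0.39 at the transition state, alongside a C6-Br4 bond order of 0.55.

Which partner supplies electrons to the new bond? In the calculation, the substrate has given up charge at the saddle point, and the bromomethane has taken up charge at the transition state.

One question remains: how high does the barrier lie? The energies and geometries were computed with a neural network potential named OrbMol v2. Here, values are gas-phase electronic energy, counted from the isolated molecules, where nothing else is named. For this single step, the calculation arrives at a barrier that comes to 21.0 kcal/mol. One initial conformer lies behind the barrier. The potential was fitted to ωB97M-V with def2-TZVPD.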